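`c1ccc(-[n:3]2[n:5][n:4][c:2](C3CC3)[n:9]2)cc1`

Straight off the drawing: a phenyl group on N3, a cyclopropyl group on C2, and N9 between those two atoms: `c1ccc(-[n:3]2[n:5][n:4][c:2](C3CC3)[n:9]2)cc1>>c1ccc([N-:3][N+:9]#[C:2]C2CC2)cc1.[N:5]#[N:4]`.

As drawn, from left to right, this step is a loss of dinitrogen from a 2-substituted tetrazole to a nitrile imine.

The reactant's ring has five members: four nitrogens and one carbon. N5 and N4 fill the remaining two places, with N5 bonded to N3 and N4 bonded to C2. The reactant is drawn with no formal charge anywhere. Two bonds break: C2-N4 and N3-N5. That cuts N5 and N4 out of the ring as a pair, and they end up as dinitrogen, with a triple bond between N5 and N4. In the nitrile imine the chain runs C2, N9, N3: C2-N9 is a triple bond, N9 carries a formal positive charge and N3 a formal negative one. C2 ends with two neighbours, N9 and the cyclopropyl carbon, where the ring gave it three. N3 goes the same way, ending with N9 and the phenyl carbon.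

As its zero a barrier has the reactant at its lowest located minimum; the geometries are those optimised in the gas phase, and a solvent model enters by single-point energies on them; the level is B3LYP-D3(BJ)/def2-SVP throughout, and the kind of energy is electronic. For this step a barrier of 39.9 kcal/mol in the gas phase stands beside one of 40.3 kcal/mol in a conductor-like polarizable continuum model of toluene; the shift with the change of medium is +0.4 kcal/mol. Looking at all 274 counted steps of this class, a median shift of +1.7 kcal/mol is found, and a span of +0.6 kcal/mol to +2.0 kcal/mol for eight of ten; this step is one of the counted; it lies below that span. For a further step that belongs to this class, add 1.7 kcal/mol to the value in the gas phase, and the result estimates that step's barrier in the conductor-like model of toluene, in most cases within 1.1 kcal/mol (so far does the span reach from its median); that margin is on the change of medium alone; the margin of this class is larger than half of its median shift (1.1 kcal/mol against 1.7 kcal/mol): in eight of ten counted steps the barrier shifts the same way, by +0.6 kcal/mol at one end and +2.0 kcal/mol at the other. Worked through for this step, 39.9 kcal/mol plus 1.7 kcal/mol equals 41.6 kcal/mol, while the conductor-like model of toluene gives 40.3 kcal/mol, a distance of 1.3 kcal/mol, outside the margin; without the 1.7 kcal/mol of the rule the gap is 0.4 kcal/mol, the smaller of the two: here the 1.7 kcal/mol takes the estimate further off.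

How often such an estimate holds was counted on some computed cases of the class; for further cases it may hold less often.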